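`O=[S@@:4](C1CCC1)[O:3][CH2:9][C:2]#[CH:6]`

How high is the barrier of this step, when one and the same saddle point can be quoted as several numbers?

The bond to make is C6-S4 and the bond to break is C9-O3, in the step as drawn: `O=[S@@:4](C1CCC1)[O:3][CH2:9][C:2]#[CH:6]>>O=[S@:4](C1CCC1)([CH:6]=[C:2]=[CH2:9])=[O:3]`. As drawn, from left to right, this step is a [2,3] rearrangement of a propargyl sulfinate to an allenyl sulfone.

Walk along the reactant atom by atom. S4 carries an oxo oxygen, the four-membered carbon ring and O3. O3 is joined to the methylene carbon C9, C9 is joined to C2, and C2 is triple-bonded to the terminal carbon C6. In the product, S4 is bonded to C6 and carries O3 as a second doubly bonded oxygen, while C6, C2 and C9 make up an allene chain. O3-S4 rises to a double bond, and C2-C9 gains double-bond character. C6-C2, drawn triple on the left, is drawn double on the right. At the transition state the reacting atoms form a ring of five atoms.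

Now to your question. Which kind of energy is being quoted, from which zero, at which level and in which medium? How far does the number move when each of these changes? We need one fixed reference before we move anything.

From here on, read every energy as electronic energy at ωB97M-V/def2-TZVP on geometries from B3LYP-D3(BJ)/def2-SVP in the gas phase unless the sentence names something else, and every barrier as measured from the reactant at its lowest located minimum. For that reference, the calculation gives a barrier above the reactant at its lowest located minimum, in electronic energy at ωB97M-V/def2-TZVP//B3LYP-D3(BJ)/def2-SVP in the gas phase that comes to 28.9 kcal/mol.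

Keep the structures and change only the kind of energy. With the zero-point term included, the step has a barrier above the reactant at its lowest located minimum, in electronic energy with zero-point energy at ωB97M-V/def2-TZVP//B3LYP-D3(BJ)/def2-SVP in the gas phase that comes to 28.6 kcal/mol. Next on the ladder is a barrier above the reactant at its lowest located minimum, in enthalpy at ωB97M-V/def2-TZVP//B3LYP-D3(BJ)/def2-SVP in the gas phase that comes to 27.8 kcal/mol. Then comes a barrier above the reactant at its lowest located minimum, in free energy (harmonic, 1 atm) at ωB97M-V/def2-TZVP//B3LYP-D3(BJ)/def2-SVP in the gas phase that comes to 30.0 kcal/mol. Treating the low modes differently brings a barrier above the reactant at its lowest located minimum, in free energy (low modes after Grimme, 1 atm) at ωB97M-V/def2-TZVP//B3LYP-D3(BJ)/def2-SVP in the gas phase that comes to 29.5 kcal/mol.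

The standard state of a free energy is the reference condition assigned to each species, a fixed pressure for a gas or a fixed concentration for a dissolved species.

Changing that reference gives a barrier above the reactant at its lowest located minimum, in free energy (harmonic, 1 M) at ωB97M-V/def2-TZVP//B3LYP-D3(BJ)/def2-SVP in the gas phase that comes to 30.0 kcal/mol. The low-mode treatment on the same reference gives a barrier above the reactant at its lowest located minimum, in free energy (low modes after Grimme, 1 M) at ωB97M-V/def2-TZVP//B3LYP-D3(BJ)/def2-SVP in the gas phase that comes to 29.5 kcal/mol.

Now return to electronic energy, keep the structures, and change the method instead. One set of structures, the saddle point and the minima on both sides as optimised at B3LYP-D3(BJ)/def2-SVP, gives a barrier in electronic energy above the reactant at its lowest located minimum in the gas phase of 33.8 kcal/mol at B3LYP-D3(BJ)/def2-SVP, 30.5 kcal/mol at B3LYP-D3(BJ)/6-31G(d), 33.8 kcal/mol at ωB97X-D/6-311+G(d,p), 34.8 kcal/mol at ωB97X-D/def2-SVP and 28.9 kcal/mol at ωB97M-V/def2-TZVP. Set beside the level of the geometries, from B3LYP-D3(BJ)/def2-SVP to B3LYP-D3(BJ)/6-31G(d)//B3LYP-D3(BJ)/def2-SVP the barrier, counted from the reactant at its lowest located minimum, falls by 3.3 kcal/mol; both barriers are in electronic energy in the gas phase. Next, from B3LYP-D3(BJ)/def2-SVP to ωB97X-D/6-311+G(d,p)//B3LYP-D3(BJ)/def2-SVP the barrier, counted from the reactant at its lowest located minimum, moves by 0.0 kcal/mol, which counts as about the same; both barriers are in electronic energy in the gas phase. Then, from B3LYP-D3(BJ)/def2-SVP to ωB97X-D/def2-SVP//B3LYP-D3(BJ)/def2-SVP the barrier, counted from the reactant at its lowest located minimum, moves by 1.0 kcal/mol, which counts as about the same; both barriers are in electronic energy in the gas phase.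

Last comes the medium. Going from the gas phase to a conductor-like polarizable continuum model of acetonitrile at B3LYP-D3(BJ)/def2-SVP, in electronic energy, lowers the barrier, counted from the reactant at its lowest located minimum, by 3.1 kcal/mol, and going from the gas phase to the SMD (solvation model based on density) continuum model of acetonitrile at B3LYP-D3(BJ)/def2-SVP, in electronic energy, lowers the barrier, counted from the reactant at its lowest located minimum, by 4.4 kcal/mol. Going from the gas phase to a conductor-like polarizable continuum model of toluene at B3LYP-D3(BJ)/def2-SVP, in electronic energy, lowers the barrier, counted from the reactant at its lowest located minimum, by 1.7 kcal/mol, and going from the gas phase to the SMD (solvation model based on density) continuum model of toluene at B3LYP-D3(BJ)/def2-SVP, in electronic energy, lowers the barrier, counted from the reactant at its lowest located minimum, by 2.2 kcal/mol.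

Where does the step lead? The path shows a reaction energy between the minima at the two ends of the path, in electronic energy at B3LYP-D3(BJ)/def2-SVP in the gas phase that comes to -1.6 kcal/mol. The step ends with a reaction energy between the minima at the two ends of the path, in electronic energy at ωB97M-V/def2-TZVP//B3LYP-D3(BJ)/def2-SVP in the gas phase that comes to -14.2 kcal/mol.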